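Bonds to make in `C[N-:9][N+:8]#[C:6]c1ccc(F)cc1.Br[C:1]#[CH:5]>>C[n:9]1[n:8][c:6](-c2ccc(F)cc2)[cH:5][c:1]1Br`: C6-C5 and N9-C1, two new ones, and nothing on the drawing breaks outright. The step drawn here, read from left to right, is a 1,3-dipolar cycloaddition of a nitrile imine to an alkyne.

The nitrile imine is a chain of three reacting atoms, N9, N8 and C6. N9 carries the formal minus charge and has a methyl group as its one substituent. N8 carries the formal plus charge and has no substituent; it is single-bonded to N9 and triple-bonded to C6. C6 bears a para-fluorophenyl group. The alkyne is C1 and C5 joined by a triple bond, with bromine on C1 and hydrogen on C5. Its two ends differ, so the drawing pairs them off in one particular way: C5, the hydrogen end, is joined to C6, the aryl-bearing carbon, and C1, the bromine end, is joined to N9, the methyl-bearing nitrogen. At the saddle point the reacting atoms N9, N8, C6, C5 and C1 form a ring of five atoms.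

New in the product is a five-membered ring, closed by C6-C5 and N9-C1. N9 now bears the methyl group and C1, and C1 bears bromine beside N9. C6 bears the aryl group and C5, C5 bears its hydrogen, and N8 stays free of substituents. The formal charges are gone. The triple bonds C6-N8 and C5-C1 of the reactants are drawn as ring bonds there, and N8-N9 is a ring bond too.

Barriers from the separated molecules, in electronic energy, in the gas phase, on geometries optimised at B3LYP-D3(BJ)/def2-SVP. This step's barrier reads 8.2 kcal/mol at M06-2X/def2-TZVP and 6.7 kcal/mol at ωB97M-V/def2-TZVP, a move by -1.5 kcal/mol. Its class, 103 steps computed alike, has a median of -1.5 kcal/mol for that change, with eight of ten from -2.1 kcal/mol to -1.1 kcal/mol: this step lies inside that span. Add the class's median to a barrier at M06-2X/def2-TZVP: in eight of ten or more of these steps the sum lay within 0.6 kcal/mol of the barrier at ωB97M-V/def2-TZVP; on a next step of the class allow for as much. For this step the sum is 6.7 kcal/mol and the barrier at ωB97M-V/def2-TZVP 6.7 kcal/mol: 0.0 kcal/mol apart, within the allowance; taken as it is, the barrier at M06-2X/def2-TZVP misses that at ωB97M-V/def2-TZVP by 1.5 kcal/mol; this step is itself among the 103 steps counted.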